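`CC(=O)[N-:1]/[N+:8](C)=[N:7]/C.CC(=O)O[CH:4]=[CH2:3]>>CC(=O)O[C@H:4]1[N:1](C(C)=O)[N:8](C)[N:7](C)[CH2:3]1`

`CC(=O)[N-:1]/[N+:8](C)=[N:7]/C.C1CC1[CH:4]=[CH2:3]>>CC(=O)[N:1]1[N:8](C)[N:7](C)[CH2:3][C@@H:4]1C1CC1`

As drawn, from left to right, either reaction is a 1,3-dipolar cycloaddition of an azimine to an alkene.

The azimine is the same in the acetoxy member and the cyclopropyl member: a chain of three nitrogens. N1 carries an acetyl group and the formal negative charge. N8, in the middle, carries a methyl group and the formal positive charge. N7, at the other end, carries a methyl group and is drawn with a double bond to N8. The alkene in both reactions has a bare methylene end at C3, and C4 carries one hydrogen and one substituent. Two bonds form in each reaction: N7-C3 joins one end of the azimine to the methylene carbon, and N1-C4 joins the other end to the substituted carbon. In the same step, N7-N8 drops to a single bond, and so does C3-C4. The one thing changed is the group on C4: an acetoxy group, attached through oxygen, in the acetoxy member, and a cyclopropyl ring, attached through carbon, in the cyclopropyl member. That group sits directly on an atom that gains a bond. Each product is a neutral five-membered ring of three nitrogens in a row and two carbons, with the acetyl group and both methyl groups still on the nitrogens.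

Either member's barrier starts from the separated molecules; both kinds of energy rest on the geometries computed at B3LYP-D3(BJ)/def2-SVP, and the harmonic frequencies are computed there too; no lower barrier is named where the two lie within 1.0 kcal/mol; all barriers here come from one level, B3LYP-D3(BJ)/def2-SVP, in the gas phase; 298.15 K and 1 atm, ideal gas, are the conditions of the free energies; from two separated molecules a barrier in free energy also counts the free motion that is lost when the two move as one at the saddle point, which the electronic energy leaves out. The members are compared by their endo transition states, and the exo ones are left out.

The acetoxy member comes to a barrier of 6.1 kcal/mol in electronic energy, the cyclopropyl member to one of 5.4 kcal/mol: the two lie 0.7 kcal/mol apart, too close to call.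

In free energy one finds a barrier of 23.1 kcal/mol for the acetoxy member and of 21.7 kcal/mol for the cyclopropyl member: the two lie 1.4 kcal/mol apart, and the cyclopropyl member has the lower barrier.

The acetoxy member's barrier moves by +17.0 kcal/mol from electronic energy to free energy, the cyclopropyl member's by +16.3 kcal/mol; the cyclopropyl member's barrier less the acetoxy member's makes a gap of -0.7 kcal/mol before the change and of -1.4 kcal/mol after, a move of 0.7 kcal/mol.

Across 192 counted pairs of 165 reactions in this class, 15.6 kcal/mol is the median size of a barrier's move and 0.5 kcal/mol that of a gap's; eight of ten gaps move by 0.9 kcal/mol or less; taken over the 120 pairs whose gap is called in electronic energy: the same order in free energy in 101, the other order in none, too close to call in 19; this pair is one of those counted.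

With a further pair of the class in view, what the gap is in electronic energy serves as the estimate in free energy, and eight of ten stay within 0.9 kcal/mol of that; the barriers themselves move at least twice as far: 15.6 kcal/mol in the median against 0.5 kcal/mol; these numbers leave aside how near the harmonic treatment comes to the truth.

Here the gap moves by 0.7 kcal/mol, which is within the allowance of 0.9 kcal/mol; too close to call in electronic energy, the pair's order is called in free energy: the cyclopropyl member has the lower barrier.

How often such an estimate holds was counted on some computed cases of the class; for further cases it may hold less often.

Outside that comparison, on the same geometries, the more reliable ωB97M-V/def2-TZVP gives electronic barriers of 15.8 kcal/mol for the acetoxy member and 12.8 kcal/mol for the cyclopropyl member. By those values the cyclopropyl member has the lower barrier.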